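The step `CC(=O)OC[C:4]1=[CH:7][C@H:9](C)[O:3]1>>CC(=O)OC[C:4](/[CH:7]=[CH:9]/C)=[O:3]` carries an acetoxymethyl group on C4, one hydrogen on C7, and a methyl group and one hydrogen on C9. The step drawn here, read from left to right, is a four-electron ring opening of a 2H-oxete. The reactant `CC(=O)OC[C:4]1=[CH:7][C@H:9](C)[O:3]1` contains a four-membered ring of three carbons and one oxygen. Going round the ring, O3 is bonded to C4 and to C9, C4 to C7 by the ring's one double bond, and C7 to C9 by a single bond. C9 is the ring's one saturated carbon and a stereocentre, with O3, C7, the methyl group and its hydrogen as its four neighbours. C4 bears no hydrogen: its neighbours are O3, C7 and the methylene carbon of the side chain. That methylene carbon is bonded to the oxygen of an acetate ester, and the bonds of the ester group stand outside the set that changes. Four bonds between the ring atoms change in this step. O3-C9 breaks, and it is the one bond that is lost. O3-C4 rises to a double bond, and C7-C9 rises to a double bond as well. C4-C7 drops to a single bond. No new bond joins atoms that were apart in the reactant, so the four ring atoms remain linked as an open chain running from O3 through C4 and C7 to C9. The product `C/[CH:9]=[CH:7]/[C:4](=[O:3])COC(C)=O` is an enone: new in it are the ketone carbonyl at C4 and a double bond between C7 and C9, with C4 and the methyl group trans across it. C9 now bears the methyl group and one hydrogen, and its stereocentre is gone. Counted from the reactant at its lowest located minimum: electronic energies, gas phase, geometries from B3LYP-D3(BJ)/def2-SVP throughout. At B3LYP-D3(BJ)/def2-SVP this step's barrier is 22.2 kcal/mol, at B3LYP-D3(BJ)/def2-TZVP 20.3 kcal/mol: a move by -1.9 kcal/mol. In its class, 206 steps computed alike, the same change comes to -1.8 kcal/mol in the median and to between -2.4 kcal/mol and -1.3 kcal/mol in eight of ten: this step lies inside that span. What to allow for on a next step of this class computed alike: 0.6 kcal/mol around the barrier at B3LYP-D3(BJ)/def2-SVP with the class's median added, as in eight of ten or more of these steps. This step's own sum, 20.4 kcal/mol, misses its barrier at B3LYP-D3(BJ)/def2-TZVP by 0.1 kcal/mol: within the allowance.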